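The structures of this step, `C/[CH:9]=[CH:6]\[CH2:5][O:4]/[CH:8]=[CH:3]/c1ccc(C#N)cc1>>C[C@@H:9]([CH:6]=[CH2:5])[C@@H:3](c1ccc(C#N)cc1)[CH:8]=[O:4]`, put a methyl group on C9 and a para-cyanophenyl ring on C3, the two carbons that the new bond joins. O4 links the allyl part, through C5, to the vinyl part, through C8. The double bond C6-C9 is drawn cis, and the aryl ring on C3 stands in conjugation with the double bond C3-C8. As drawn, C3-C9 forms and O4-C5 breaks; C3-C8 and C6-C9 each drop to a single bond, while C8-O4 and C5-C6 each rise to a double bond. As drawn, from left to right, this step is a Claisen-type [3,3]-sigmatropic rearrangement of an allyl vinyl or allyl aryl ether, sulfide or amine. At the saddle point, the six atoms of the ring lie roughly as in the boat form of cyclohexane.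

The forecaster reasoned that the boat pays for eclipsing of its two partial bonds. It thought that the cis methyl group on C9 would ease that penalty somewhat. The forecaster expected partial radical and slightly anionic character at C3. It reasoned that the electron-poor aryl ring would delocalize this character and keep the cost of lost conjugation small. The forecaster expected a barrier somewhat above that of the plain aliphatic case. For the energy of the whole step, the forecaster reasoned that exchanging a carbon-oxygen single bond and a carbon-carbon double bond for a carbonyl and a carbon-carbon single bond would bring a large gain. It thought that the lost conjugation at C3 and the move from an internal alkene to a terminal vinyl group would eat part of that gain. The forecaster expected the product to end below the reactant.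

Unless the sentence names something else, read every energy as electronic energy at ωB97M-V/def2-TZVP on geometries from B3LYP-D3(BJ)/def2-SVP in the gas phase and every barrier as measured from the reactant at its lowest located minimum. The calculation arrives at a barrier that comes to 36.2 kcal/mol above the reactant at its lowest located minimum, in electronic energy at ωB97M-V/def2-TZVP//B3LYP-D3(BJ)/def2-SVP in the gas phase. As to the height of the saddle point, the blind forecast of 31.0 kcal/mol for the barrier in electronic energy above the reactant at its lowest located minimum at ωB97M-V/def2-TZVP//B3LYP-D3(BJ)/def2-SVP in the gas phase proved 5.2 kcal/mol too low.

Zero-point energy is the vibrational energy that a molecule keeps even in its lowest vibrational state. With this term included, the saddle point stands at a barrier that comes to 34.3 kcal/mol above the reactant at its lowest located minimum, in electronic energy with zero-point energy at ωB97M-V/def2-TZVP//B3LYP-D3(BJ)/def2-SVP in the gas phase. Enthalpy brings a barrier that comes to 34.0 kcal/mol above the reactant at its lowest located minimum, in enthalpy at ωB97M-V/def2-TZVP//B3LYP-D3(BJ)/def2-SVP in the gas phase. Free energy comes next, with a barrier that comes to 35.5 kcal/mol above the reactant at its lowest located minimum, in free energy (harmonic, 1 atm) at ωB97M-V/def2-TZVP//B3LYP-D3(BJ)/def2-SVP in the gas phase. The other standard state gives a barrier that comes to 35.5 kcal/mol above the reactant at its lowest located minimum, in free energy (harmonic, 1 M) at ωB97M-V/def2-TZVP//B3LYP-D3(BJ)/def2-SVP in the gas phase. A separate treatment of the low modes yields a barrier that comes to 35.0 kcal/mol above the reactant at its lowest located minimum, in free energy (low modes after Grimme, 1 atm) at ωB97M-V/def2-TZVP//B3LYP-D3(BJ)/def2-SVP in the gas phase. The series closes with a barrier that comes to 35.0 kcal/mol above the reactant at its lowest located minimum, in free energy (low modes after Grimme, 1 M) at ωB97M-V/def2-TZVP//B3LYP-D3(BJ)/def2-SVP in the gas phase.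

The step ends with a reaction energy that comes to -12.3 kcal/mol between the minima at the two ends of the path, in electronic energy at ωB97M-V/def2-TZVP//B3LYP-D3(BJ)/def2-SVP in the gas phase. The path also shows a reaction energy that comes to -7.9 kcal/mol between the minima at the two ends of the path, in electronic energy at B3LYP-D3(BJ)/def2-SVP in the gas phase. The calculation adds a reaction energy that comes to -13.6 kcal/mol between the reactant and the product, each at its lowest located minimum, in electronic energy at ωB97M-V/def2-TZVP//B3LYP-D3(BJ)/def2-SVP in the gas phase. The blind forecast of -14.0 kcal/mol for the reaction energy in electronic energy between the reactant and the product, each at its lowest located minimum at ωB97M-V/def2-TZVP//B3LYP-D3(BJ)/def2-SVP in the gas phase proved 0.4 kcal/mol too low, which counts as a hit.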